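`C=C[C:8]#[N+:6][O-:4].O=C1C=CC(=O)[CH:5]=[C:10]1Br`
`C=C[C:8]#[N+:6][O-:4].O=C1C=C(Br)C(=O)[CH:3]=[CH:9]1`

How high is the barrier on each of the four ways in which the nitrile oxide `C=C[C:8]#[N+:6][O-:4]` can add across a ring double bond of the quinone `O=C1C=CC(=O)C(Br)=C1`, and how do the four transition states compare?

The drawings settle the first part of the answer. The nitrile oxide has a vinyl group on C8, and C8 is joined to N6, which carries O4. The quinone has two ring double bonds, each standing between the two carbonyl groups. One of them, C5-C10, has the bromine on C10 and a hydrogen on C5. The other, C3-C9, has only hydrogens. C3 stands next to the carbonyl group joined to the bromine-bearing carbon, and C9 stands next to the other carbonyl group.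

Each double bond can take the dipole in two orientations, so four paths open up. Path 4 forms C8-C5 and O4-C10: `C=C[C:8]#[N+:6][O-:4].O=C1C=CC(=O)[CH:5]=[C:10]1Br>>C=C[C:8]1=[N:6][O:4][C@@:10]2(Br)C(=O)C=CC(=O)[C@@H:5]12`. Path 1 forms C8-C9 and O4-C3: `C=C[C:8]#[N+:6][O-:4].O=C1C=C(Br)C(=O)[CH:3]=[CH:9]1>>C=C[C:8]1=[N:6][O:4][C@@H:3]2C(=O)C(Br)=CC(=O)[C@H:9]12`. Path 2 forms C8-C3 and O4-C9, giving `C=C[C:8]1=[N:6][O:4][C@@H:9]2C(=O)C=C(Br)C(=O)[C@H:3]12`. Path 3 forms C8-C10 and O4-C5, giving `C=C[C:8]1=[N:6][O:4][C@@H:5]2C(=O)C=CC(=O)[C@:10]12Br`. In every path two bonds form, the drawn triple bond C8-N6 becomes a double bond, and the attacked ring bond drops to a single bond. At each transition state the reacting atoms form a ring of five atoms.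

The forecaster reasoned that the electron-rich end of the dipole would reach into the vacant orbital of the quinone. It expected the barrier to depend on how electrophilic the attacked carbon was and on how much room the two new bonds needed. The forecaster expected that paths 1 and 2 would have the two lowest barriers, with only hydrogens on C3 and C9. The forecaster reasoned that the bromine would make its neighbouring carbonyl group more electron-poor and C9 the more electrophilic carbon. The forecaster expected that C8 would bond to C9 with O4 closing onto C3, and that path 1 would have the lowest barrier of all, with path 2 a little above it. The forecaster reasoned that on C5-C10 the bromine would stand on a reacting atom, and that one new bond would have to form at a carbon becoming quaternary. The forecaster judged that the oxygen end would tolerate the bromine better than the carbon end with its vinyl group, and that path 3 would have the highest barrier, with path 4 below it.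

What follows is electronic energy at ωB97M-V/def2-TZVP on geometries from B3LYP-D3(BJ)/def2-SVP in the gas phase wherever nothing else is named, with each barrier counted from the separated molecules. On the four barriers, the blind forecast that the barriers would rise in the order path 1, path 2, path 4 and path 3 holds as far as the calculation tells them apart: in rising order of the barrier in electronic energy above the separated molecules at ωB97M-V/def2-TZVP//B3LYP-D3(BJ)/def2-SVP in the gas phase: path 1, 8.8 kcal/mol, and path 2, 8.8 kcal/mol, and path 4, 9.6 kcal/mol, about the same; path 3, 10.9 kcal/mol.

The transition states come next, and by bond order is meant the Wiberg bond order in the IAO basis, at B3LYP-D3(BJ)/def2-SVP. With C8 bonding to C5, the optimised structure has 2.09 Å for C8-C5 and 2.33 Å for O4-C10 at the transition state of path 4. C8-C5 has made 36% of its change in bond order, and O4-C10 has made 20% of its change in bond order. At the transition state of path 4, C8-C5 is further along than O4-C10.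

On the hydrogen-bearing double bond, with C8 bonding to C9, the saddle point has 2.14 Å for C8-C9 and 2.25 Å for O4-C3 at the transition state of path 1. C8-C9 has made 34% of its change in bond order, and O4-C3 has made 26% of its change in bond order.

With C8 bonding to C3, the calculation locates 2.15 Å for C8-C3 and 2.23 Å for O4-C9 at the transition state of path 2. C8-C3 has made 34% of its change in bond order, and O4-C9 has made 27% of its change in bond order.

With C8 bonding to the bromine-bearing C10, the saddle point has 2.14 Å for C8-C10 and 2.17 Å for O4-C5 at the transition state of path 3. C8-C10 has made 34% of its change in bond order, and O4-C5 has made 30% of its change in bond order. The transition state is early in all four paths.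

Now the two pairings on C3-C9: the barrier in electronic energy above the separated molecules at ωB97M-V/def2-TZVP//B3LYP-D3(BJ)/def2-SVP in the gas phase of path 2 and that of path 1 lie 0.0 kcal/mol apart, which counts as about the same. Path 2 and path 1 lie too close to name a winner. Beside these stands the next comparison: the barrier in electronic energy above the separated molecules at ωB97M-V/def2-TZVP//B3LYP-D3(BJ)/def2-SVP in the gas phase of path 2 and that of path 4 lie 0.8 kcal/mol apart, which counts as about the same. The barrier in electronic energy above the separated molecules at ωB97M-V/def2-TZVP//B3LYP-D3(BJ)/def2-SVP in the gas phase of path 2 lies 2.1 kcal/mol below that of path 3. The four paths span a range of 2.1 kcal/mol between the lowest and the highest value of the barrier in electronic energy above the separated molecules at ωB97M-V/def2-TZVP//B3LYP-D3(BJ)/def2-SVP in the gas phase in the series.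

A second set of barriers stands beside these. Path 4 has a 4.7 kcal/mol barrier in electronic energy above the separated molecules at B3LYP-D3(BJ)/def2-SVP in the gas phase on path 4. Path 1 has a 3.9 kcal/mol barrier in electronic energy above the separated molecules at B3LYP-D3(BJ)/def2-SVP in the gas phase on path 1. Path 2 has a 4.0 kcal/mol barrier in electronic energy above the separated molecules at B3LYP-D3(BJ)/def2-SVP in the gas phase on path 2. Path 3 has a 6.5 kcal/mol barrier in electronic energy above the separated molecules at B3LYP-D3(BJ)/def2-SVP in the gas phase on path 3.

For the products, in rising order of the reaction energy in electronic energy between the separate, relaxed molecules of the two sides at ωB97M-V/def2-TZVP//B3LYP-D3(BJ)/def2-SVP in the gas phase: path 4, -43.8 kcal/mol; path 1, -42.4 kcal/mol, and path 2, -42.0 kcal/mol, about the same; path 3, -39.1 kcal/mol.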